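What is the barrier of the step `C[C:1](=[C:7](C)C)[NH:3][CH2:5]N>>C/[C:1]([CH:7](C)C)=[NH+:3]/[CH-:5]N`, how long are the two partial bonds to H5 at the transition state, and where along the path does the saddle point lie?

On seeing the structures, the forecaster thought that this step would be a hydrogen shift within one molecule. It reasoned that the product would be a species with separated charges, and that this product would lie high above the reactant.

The drawings show the atoms involved. In the reactant, C1 carries a methyl group and N3, and it has a double bond to C7, which carries two methyl groups. N3 links C1 to C5, and C5 carries an amino group and H5, so C5 stands between two nitrogen atoms. Neither the reactant nor the product contains a ring. In the product as drawn, the former H5 is bonded to C7, N3 carries a formal positive charge and C5 carries a formal negative charge. C7-H5 forms, C5-H5 breaks, C1-C7 drops to a single bond and C1-N3 rises to a double bond.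

The forecaster reasoned that C5 would be a poor source of the hydrogen, since that carbon was not acidic in any meaningful sense in the reactant. It argued that the lone pair on N3 would stay engaged with the double bond and would give C5 no help until the shift was under way. It judged C7 a reasonable receiver for a proton-like hydrogen. The forecaster pictured a strongly bent path for the hydrogen, and it thought that this bend would weaken both partial bonds. The amino group on C5 was thought to offer only limited help to the negative charge there. The methyl group on C1 was thought to give the positive nitrogen some relief. Because the product should lie so high, the forecaster concluded that the transition state should resemble it. H5 should stand closer to C7 than to C5, with C5-H5 clearly stretched. It expected a barrier in the range of hydrogen shifts that end in such high-energy products, and it expected a late transition state.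

For the energies of the step, the level is ωB97M-V/def2-TZVP//B3LYP-D3(BJ)/def2-SVP in the gas phase and the energies are given in electronic energy, unless something else is named; a barrier is counted from the minimum at the reactant end of the path. The path has a single stage. The step as a whole comes with a reaction energy in electronic energy between the minima at the two ends of the path at ωB97M-V/def2-TZVP//B3LYP-D3(BJ)/def2-SVP in the gas phase that comes to 36.6 kcal/mol. The climb to the saddle point is the next quantity. Keeping the structures of the saddle point and of the minima on both sides as B3LYP-D3(BJ)/def2-SVP gave them, the barrier in electronic energy above the minimum at the reactant end of the path in the gas phase is 54.4 kcal/mol at B3LYP-D3(BJ)/def2-SVP, 60.1 kcal/mol at M06-2X/def2-TZVP and 59.3 kcal/mol at ωB97M-V/def2-TZVP. The blind forecast of 54.0 kcal/mol for the barrier in electronic energy above the minimum at the reactant end of the path at ωB97M-V/def2-TZVP//B3LYP-D3(BJ)/def2-SVP in the gas phase came out 5.3 kcal/mol too low.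

Next comes the geometry of the saddle point, starting with the bond that H5 is forming. The optimised structure has a C7-H5 distance of 1.10 Å at the product end of the path and a C7-H5 distance of 1.39 Å at the transition state. The forecast of 1.34 Å for C7-H5 came out 0.05 Å too short, which counts as a hit. The bond that H5 is leaving starts from a C5-H5 distance of 1.10 Å at the reactant end of the path and stands at a C5-H5 distance of 1.58 Å at the transition state. For this bond, the forecast of 1.48 Å for C5-H5 came out 0.10 Å too short, which counts as a hit. Set side by side, C5-H5 at the transition state, 1.58 Å, is longer than C7-H5, 1.39 Å.

The motion across the saddle point comes next, and the calculation finds a single imaginary frequency of 1490i cm-1. Of the stretching of the two forming and breaking bonds in the imaginary mode, C7-H5 makes up 52%. Along the path C5-H5 and C7-H5 change together.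

For the electronic side of the step, bond orders are Wiberg bond orders in the IAO basis and charges are IAO charges, at B3LYP-D3(BJ)/def2-SVP. The carbon that gives up the hydrogen has a charge of -0.03 e on C5 at the reactant end of the path and a charge of -0.15 e on C5 at the transition state. The carbon that receives it has a charge of -0.04 e on C7 at the reactant end of the path and a charge of -0.12 e on C7 at the transition state. The travelling atom itself has a charge of 0.13 e on H5 at the reactant end of the path and a charge of 0.11 e on H5 at the transition state.

The bond orders at the saddle point come last. The computed structure has C7-H5 with a bond order of 0.53 and C5-H5 with a bond order of 0.39. The two bonds between the heavy atoms stand with C5-N3 with a bond order of 1.06 and C1-C7 with a bond order of 1.24. Measured from the ends of the path, C7-H5 has made 57% of its change in bond order, and C5-H5 has made 59% of its change in bond order. The two forming and breaking bonds have made 58% of their change in bond order on average. On the position of the saddle point along the path, the blind forecast that the transition state would be late does not hold: the saddle point is central.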